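Groups first, read off the drawing of `CN(C)[C:9]([O:2][C@@H:1](OC(F)(F)F)[CH:4]=[CH2:7])=[CH2:5]>>CN(C)[C:9](=[O:2])[CH2:5][CH2:7]/[CH:4]=[CH:1]\OC(F)(F)F`: C9 carries a dimethylamino group, and C1 carries a trifluoromethoxy group and one hydrogen. As drawn, from left to right, this step is a Claisen-type [3,3]-sigmatropic rearrangement of an allyl vinyl or allyl aryl ether, sulfide or amine. The reactant is one open-chain molecule with no ring anywhere in it. O2 bridges C9 and C1. On one side of that oxygen, C9 holds the dimethylamino nitrogen, O2 and a double bond to C5, and C5 is a methylene end with two hydrogens. On the other side, C1 is a stereocentre with four different substituents: hydrogen, O2, the trifluoromethoxy oxygen and C4. Two of these are oxygens. C4 bears one hydrogen and a double bond to C7, a second methylene end. The three fluorines stay on their carbon, and neither the trifluoromethoxy group nor the dimethylamino group has a bond of its own that changes in this step.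

The two methylene ends, C5 and C7, are the atoms that get joined: C5-C7 forms as a new carbon-carbon bond. O2-C1 breaks. C9-O2 rises to a double bond, and C1-C4 rises to a double bond. C5-C9 drops to a single bond, and C4-C7 drops to a single bond. At the saddle point the reacting atoms C1, O2, C9, C5, C7 and C4 form a ring of six atoms, in a boat shape.

The product is an open-chain dimethylamide: C9 now bears O2 as its carbonyl oxygen, and C1 now bears one hydrogen and the trifluoromethoxy oxygen on a new double bond to C4, drawn cis, with C7 and that oxygen on the same side.

Geometries from B3LYP-D3(BJ)/def2-SVP; on them electronic energies in the gas phase, barriers from the reactant at its lowest located minimum. 22.1 kcal/mol at B3LYP-D3(BJ)/def2-SVP, 28.2 kcal/mol at ωB97M-V/def2-TZVP: this step's barrier moves by +6.1 kcal/mol between the two. In its class, 2,091 steps computed alike, the same change comes to +6.1 kcal/mol in the median and to between +4.8 kcal/mol and +7.6 kcal/mol in eight of ten: this step lies inside that span. In eight of ten or more of these steps the class's median, added to the barrier at B3LYP-D3(BJ)/def2-SVP, gave the barrier at ωB97M-V/def2-TZVP to within 1.5 kcal/mol: on a next step of the class computed alike allow for that much. For this step the sum is 28.2 kcal/mol and the barrier at ωB97M-V/def2-TZVP 28.2 kcal/mol: 0.0 kcal/mol apart, within the allowance.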